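Student: How far does the barrier of this cycloaddition depend on the level at which it is evaluated?

Tutor: Let us begin with the structures. In `CC[C:2](C)=[N+:7]=[N-:6]` the carbon C2 carries an ethyl group and a methyl group and is doubly bonded to N7, which bears a formal positive charge; the terminal N6 bears the negative one. In `C[Se][CH:3]=[CH2:9]` the carbon C3 carries a methylselanyl group, while C9 is an unsubstituted methylene end. The product `CC[C@@:2]1(C)[N:7]=[N:6][CH2:9][C@H:3]1[Se]C` is a five-membered ring. Two new bonds are needed for it: C2-C3 forms and N6-C9 forms. The bond C2-N7 drops to a single bond, and C3-C9 drops to a single bond as well. At the saddle point the reacting atoms C2, N7, N6, C9 and C3 make up a ring of five atoms.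

How high is the climb to that saddle point? A convention comes before any energy: what follows is electronic energy at B3LYP-D3(BJ)/def2-SVP in the gas phase wherever nothing else is named, with each barrier counted from the separated molecules. The saddle point and the minima on both sides were optimised at that level, and every other level is a single point on those structures. For the geometry's own level the calculation finds a barrier in electronic energy above the separated molecules at B3LYP-D3(BJ)/def2-SVP in the gas phase that comes to 9.6 kcal/mol. The product side comes with a reaction energy of -34.2 kcal/mol in electronic energy between the separate, relaxed molecules of the two sides at B3LYP-D3(BJ)/def2-SVP in the gas phase.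

What happens when the level is exchanged? Take the name without its dispersion label to start with: the result is a barrier in electronic energy above the separated molecules at B3LYP/def2-SVP//B3LYP-D3(BJ)/def2-SVP in the gas phase that comes to 18.6 kcal/mol. As for the shift, in electronic energy in the gas phase, the change from B3LYP-D3(BJ)/def2-SVP to B3LYP/def2-SVP//B3LYP-D3(BJ)/def2-SVP raises the barrier, counted from the separated molecules, by 9.0 kcal/mol. Next, the other basis set under the original name yields a barrier in electronic energy above the separated molecules at B3LYP-D3(BJ)/6-31G(d)//B3LYP-D3(BJ)/def2-SVP in the gas phase that comes to 7.4 kcal/mol. Here in electronic energy in the gas phase, the change from B3LYP-D3(BJ)/def2-SVP to B3LYP-D3(BJ)/6-31G(d)//B3LYP-D3(BJ)/def2-SVP lowers the barrier, counted from the separated molecules, by 2.1 kcal/mol.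

Now the second family of names. One of its two levels has a barrier in electronic energy above the separated molecules at M06-2X/6-31G(d)//B3LYP-D3(BJ)/def2-SVP in the gas phase that comes to 10.1 kcal/mol. For this one, in electronic energy in the gas phase, the change from B3LYP-D3(BJ)/def2-SVP to M06-2X/6-31G(d)//B3LYP-D3(BJ)/def2-SVP moves the barrier, counted from the separated molecules, by 0.6 kcal/mol, which counts as about the same. Its partner shows a barrier in electronic energy above the separated molecules at M06-2X/def2-TZVP//B3LYP-D3(BJ)/def2-SVP in the gas phase that comes to 14.2 kcal/mol. Against the geometry's own level, in electronic energy in the gas phase, the change from B3LYP-D3(BJ)/def2-SVP to M06-2X/def2-TZVP//B3LYP-D3(BJ)/def2-SVP raises the barrier, counted from the separated molecules, by 4.6 kcal/mol.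

One name remains, and it comes out with a barrier in electronic energy above the separated molecules at ωB97M-V/def2-TZVP//B3LYP-D3(BJ)/def2-SVP in the gas phase that comes to 12.3 kcal/mol. In electronic energy in the gas phase, the change from B3LYP-D3(BJ)/def2-SVP to ωB97M-V/def2-TZVP//B3LYP-D3(BJ)/def2-SVP raises the barrier, counted from the separated molecules, by 2.7 kcal/mol.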